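Look at the reaction as drawn, `O=[C:4]1[CH2:5][CH2:7][C@@H:8]1OC(F)(F)F>>O=[C:4]=[CH2:5].FC(F)(F)O[CH:8]=[CH2:7]`, and start with the groups around the ring. What sits at C8? One hydrogen and a trifluoromethoxy group, bound through its oxygen. And next to C8? That is C4, the carbonyl carbon of the ring, with its oxygen doubly bound.

As drawn, from left to right, this step is a [2+2] cycloreversion of a cyclobutanone to a ketene and an alkene.

The reactant, `O=[C:4]1[CH2:5][CH2:7][C@@H:8]1OC(F)(F)F`, has a four-membered ring that you can read as C4, C5, C7 and C8, closed by the bond from C8 to C4. C5 and C7 are methylene carbons, and C8 is the one stereocentre in the drawing.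

Which bonds are gone on the product side? There are two: C5-C7, between the two methylene carbons, and C8-C4, between the carbon with the ether oxygen and the carbonyl carbon. Both are ring bonds, and the two breaks give two separate molecules.

Which bonds are new? No pair of atoms becomes bonded that was apart on the left. Instead, C5-C4 rises to a double bond, and C7-C8 rises to a double bond.

What do you have on the right? The ketene is `[CH2:5]=[C:4]=O`, where C4 carries two double bonds, one to oxygen and one to C5. The alkene is `[CH2:7]=[CH:8]OC(F)(F)F`, with C7 as its methylene end, and C8 is a stereocentre no longer.

Reaction energies are differences between the separate, relaxed molecules of the two sides; both levels are run on one set of geometries, from B3LYP-D3(BJ)/def2-SVP; the comparison is of electronic energies in the gas phase.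

For this step the calculation gives a reaction energy of 21.5 kcal/mol at M06-2X/def2-TZVP and of 23.8 kcal/mol at ωB97M-V/def2-TZVP; that is a shift of +2.3 kcal/mol.

Over 53 counted steps of this class, the shift has its median at +2.3 kcal/mol; +2.0 kcal/mol to +2.7 kcal/mol holds eight of ten; this step, one of those counted, lies inside that span.

On a further step of the class, the class's rule gives that step's reaction energy at ωB97M-V/def2-TZVP as the one at M06-2X/def2-TZVP plus 2.3 kcal/mol, give or take 0.4 kcal/mol, as far as that span reaches from the median; the margin is on the shift between the two levels alone, not on how accurate either level is.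

On this step 21.5 kcal/mol plus 2.3 kcal/mol gives 23.8 kcal/mol, which is the value computed at ωB97M-V/def2-TZVP to the tenth.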